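The forecaster could see the two drawn structures, the list of bonds that change, the method and the medium; no energy, no distance and no bond order of the calculation was available to it. The open chain `C/[N:5]=[C:8](O)/[C:1](C)=[CH:9]\N` runs N5, C8, C1, C9: N5 carries a methyl group and is drawn doubly bonded to C8, C8 bears a hydroxyl group, C1 bears a methyl group and is drawn doubly bonded to C9, and C9 bears an amino group. In the product `C[N:5]1[C:8](O)=[C:1](C)[C@@H:9]1N` these four atoms make up a four-membered ring. The one new sigma bond is C9-N5, which forms. C8-N5 drops to a single bond and C1-C9 drops to a single bond. C8-C1 rises to a double bond.

The forecaster reasoned that this is a four-electron electrocyclic closure of an open conjugated chain to a small unsaturated ring. It reasoned that the chain would give up the conjugation between its two double bonds, and that the twist bringing the two ends into contact would be awkward over so short a chain. The closed ring was expected to lie above the open chain in energy. The forecaster inferred that the transition state should therefore look like the ring, with the new bond already fairly short. It thought that the substituents would change the cost only a little, and it thought that the amino group on C9 would not help a nitrogen lone pair approaching that carbon. The forecaster concluded that the step should behave as a plain pericyclic closure, with no polar shortcut to ease it. For the length it reasoned that a bond between carbon and nitrogen should come out somewhat shorter at the saddle point than a bond between two carbons would.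

The geometry comes before the energy. The calculation locates a saddle point with a single imaginary frequency of 377i cm-1, in which the reacting atoms form a ring of four, and the path has a single stage. For the new bond the calculation gives a C9-N5 distance of 2.20 Å at the transition state, against a C9-N5 distance of 1.56 Å at the product end of the path. On this length, the blind forecast of 2.02 Å for C9-N5 at the transition state came out 0.18 Å too short.

How high is the saddle point? For what comes next, energies are given in electronic energy at ωB97M-V/def2-TZVP//B3LYP-D3(BJ)/def2-SVP in the gas phase, unless something else is named, and a barrier is counted from the minimum at the reactant end of the path. The calculation gives a reaction energy in electronic energy between the minima at the two ends of the path at ωB97M-V/def2-TZVP//B3LYP-D3(BJ)/def2-SVP in the gas phase that comes to 28.2 kcal/mol. For the climb it gives a barrier of 51.8 kcal/mol in electronic energy above the minimum at the reactant end of the path at ωB97M-V/def2-TZVP//B3LYP-D3(BJ)/def2-SVP in the gas phase. On the barrier, the blind forecast of 37.0 kcal/mol for the barrier in electronic energy above the minimum at the reactant end of the path at ωB97M-V/def2-TZVP//B3LYP-D3(BJ)/def2-SVP in the gas phase came out 14.8 kcal/mol too low.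

How far have the bonds come at that point? Here by bond order is meant the Wiberg bond order in the IAO basis, by charge the IAO charge, at B3LYP-D3(BJ)/def2-SVP. The calculation gives C9-N5 with a bond order of 0.35 at the transition state, and C9-N5 has covered 37% of the way to its product bond order. Around the ring it finds C1-C9 with a bond order of 1.16, C8-C1 with a bond order of 1.41 and C8-N5 with a bond order of 1.36. On the position of the saddle point along the path, the blind forecast that the transition state would be late does not hold: the transition state is early.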